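Start with what sits around the reacting atoms in the drawing: `O=[C:9]1[O:8][C@@H:6]2[CH:3]=[CH:5][C@@:2]1(Cl)[C:4](Br)=[CH:7]2>>O=[C:9]=[O:8].Cl[c:2]1[cH:5][cH:3][cH:6][cH:7][c:4]1Br`. As drawn, from left to right, this step is a retro-Diels-Alder loss of carbon dioxide from the bicyclic adduct of a 2-pyrone and an alkyne. The reactant is one bicyclic molecule whose two bridgehead carbons, C2 and C6, are joined by three bridges of two atoms each: the lactone bridge O8-C9 and the two alkene bridges C5-C3 and C4-C7. C2 carries the chlorine and the bond to the lactone carbonyl carbon C9. C6 carries a hydrogen and the bond to the lactone ring oxygen O8. The bromine stands on C4, an alkene carbon next to C2, so the two halogens sit on neighbouring carbons. The product side holds two molecules: carbon dioxide, built from C9, O8 and the carbonyl oxygen, and a benzene ring whose six carbons are the two bridgeheads and the four alkene carbons of the reactant. As drawn, two bonds break, C2-C9 and C6-O8, and no bond forms between atoms that were unbonded. Both broken bonds end at the lactone bridge, so that bridge leaves as one unit. What is new on the product side lies in bonds already present: O8-C9 rises to a double bond, C2-C5, C2-C4, C3-C6 and C6-C7 gain double-bond character as ring bonds of the benzene, and C5-C3 and C4-C7 drop from double bonds to ring bonds of the benzene. The class is one in which one molecule becomes two; both reaction energies are taken between the separate, relaxed molecules of the two sides, the reactant side's energy being taken off the product side's; geometries, harmonic frequencies and energies are all computed at B3LYP-D3(BJ)/def2-SVP in the gas phase; 298.15 K, every species an ideal gas at 1 atm. This step's reaction energy: -53.3 kcal/mol in electronic energy, -66.5 kcal/mol in free energy; the correction is -13.2 kcal/mol. -12.5 kcal/mol is the entropy term by itself: splitting one molecule into two trades vibration for translation and rotation; beside the entropy term stands -0.7 kcal/mol of zero-point energy and thermal enthalpy. Class aside, over 8,144 computed steps in which one molecule becomes two, none larger than 24 non-hydrogen atoms, the median correction is -15.1 kcal/mol, four in five from -17.1 kcal/mol to -13.3 kcal/mol; a step of an unknown class can go by this: take 15.1 kcal/mol off its electronic reaction energy, give or take 2.0 kcal/mol. The margin is too narrow for some kinds of splitting, though, which take off about 18 kcal/mol. Narrowed to this class (367 counted steps) the median correction is -13.5 kcal/mol and four in five fall between -14.4 kcal/mol and -12.9 kcal/mol; the step told here stands inside that range. With the class known, take 13.5 kcal/mol off a further step's electronic reaction energy to get the one in free energy, with a margin of 0.9 kcal/mol, as far as that range reaches from the median; what the margin covers is the correction's spread, not the error of a reaction energy. For this step the coarser estimate is -68.4 kcal/mol, the computed value -66.5 kcal/mol: 1.9 kcal/mol away, inside the coarser rule's margin of 2.0 kcal/mol. With the class known, -53.3 kcal/mol less 13.5 kcal/mol comes to -66.8 kcal/mol, which leaves 0.3 kcal/mol to the computed -66.5 kcal/mol, inside the class's margin of 0.9 kcal/mol; here the class's rule comes nearer.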